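The bonds to be made and broken can be read off `C[C@]1(CO)C[C@@:2]2(C)[N:7]=[N:4][C@@H:6]1[N:1]=[N:3]2>>C[C@]1(CO)C[C:2](C)=[N:7][N:4]=[CH:6]1.[N:1]#[N:3]`. Two bonds break, C2-N3 and N1-C6. C2-N7 rises to a double bond, C6-N4 rises to a double bond, and N4-N7 drops to a single bond. Atoms N1 and N3 leave as a separate molecule, and N3-N1 goes from the double bond drawn on the left to the triple bond drawn on the right. In the reactant, C2 and C6 are the bridgeheads, joined by three bridges of two atoms each: N7 and N4, N1 and N3, and a pair of carbons. What remains on the right is a six-membered ring. The step drawn here, read from left to right, is a retro-Diels-Alder loss of dinitrogen from the bicyclic adduct of an azine and an alkene.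

How high is the saddle point on this path? Does that height stay one number once the kind of energy changes? And from which point is it counted? A convention has to be fixed before any of this can be answered: what follows is electronic energy at ωB97M-V/def2-TZVP on geometries from B3LYP-D3(BJ)/def2-SVP in the gas phase wherever nothing else is named, with each barrier counted from the reactant at its lowest located minimum. Counted that way, the saddle point stands at a barrier of 13.7 kcal/mol in electronic energy above the reactant at its lowest located minimum at ωB97M-V/def2-TZVP//B3LYP-D3(BJ)/def2-SVP in the gas phase.

What has to be known next is what zero-point motion does to this figure. The calculation places the saddle point at a barrier of 11.7 kcal/mol in electronic energy with zero-point energy above the reactant at its lowest located minimum at ωB97M-V/def2-TZVP//B3LYP-D3(BJ)/def2-SVP in the gas phase. Seen as a shift, going from electronic energy to electronic energy with zero-point energy at B3LYP-D3(BJ)/def2-SVP in the gas phase lowers the barrier, counted from the reactant at its lowest located minimum, by 2.1 kcal/mol. Enthalpy is the next kind to ask about, and here the step has a barrier of 12.1 kcal/mol in enthalpy above the reactant at its lowest located minimum at ωB97M-V/def2-TZVP//B3LYP-D3(BJ)/def2-SVP in the gas phase. Taken as a shift, going from electronic energy to enthalpy at B3LYP-D3(BJ)/def2-SVP in the gas phase lowers the barrier, counted from the reactant at its lowest located minimum, by 1.7 kcal/mol. For free energy the computed value is a barrier of 11.1 kcal/mol in free energy (harmonic, 1 atm) above the reactant at its lowest located minimum at ωB97M-V/def2-TZVP//B3LYP-D3(BJ)/def2-SVP in the gas phase. As a shift, going from electronic energy to free energy (harmonic, 1 atm) at B3LYP-D3(BJ)/def2-SVP in the gas phase lowers the barrier, counted from the reactant at its lowest located minimum, by 2.6 kcal/mol.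

Does the handling of the low modes matter for this saddle point? That treatment yields a barrier of 11.1 kcal/mol in free energy (low modes after Grimme, 1 atm) above the reactant at its lowest located minimum at ωB97M-V/def2-TZVP//B3LYP-D3(BJ)/def2-SVP in the gas phase.

One convention is still open. The standard state says at which pressure or concentration each species is taken when its free energy is counted, and for a dissolved species it is a fixed concentration. The harmonic treatment at that other standard state yields a barrier of 11.1 kcal/mol in free energy (harmonic, 1 M) above the reactant at its lowest located minimum at ωB97M-V/def2-TZVP//B3LYP-D3(BJ)/def2-SVP in the gas phase. The treatment of low modes there yields a barrier of 11.1 kcal/mol in free energy (low modes after Grimme, 1 M) above the reactant at its lowest located minimum at ωB97M-V/def2-TZVP//B3LYP-D3(BJ)/def2-SVP in the gas phase.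

One question remains: from where is all this counted? A single molecule enters the step, so there is one reactant and no pair of partners to separate. Its lowest minimum has served as the zero so far. The path, however, starts from a minimum of its own at the reactant end. Back in electronic energy, the climb from that minimum comes out as a barrier of 12.1 kcal/mol in electronic energy above the minimum at the reactant end of the path at ωB97M-V/def2-TZVP//B3LYP-D3(BJ)/def2-SVP in the gas phase.

Where does the step lead? The step shows a -36.0 kcal/mol reaction energy in electronic energy between the minima at the two ends of the path at B3LYP-D3(BJ)/def2-SVP in the gas phase. The calculation ends on a -38.3 kcal/mol reaction energy in electronic energy between the minima at the two ends of the path at ωB97M-V/def2-TZVP//B3LYP-D3(BJ)/def2-SVP in the gas phase.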